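Step to keep in mind: `Brc1ccc([C:5]#[N+:4][S-:6])cc1.CC(C)(C)[C:7]#[CH:3]>>CC(C)(C)[c:7]1[c:5](-c2ccc(Br)cc2)[n:4][s:6][cH:3]1`.

The forecaster's first thought on seeing the structures was that the open carbon-nitrogen-sulfur end of the left molecule should be highly reactive and that the closed ring on the right should be strongly stabilised. The forecaster reasoned that a reactive start and a stabilised ring should make the step strongly exothermic, and that this should hold the barrier down. The forecaster argued that large sulfur with its long bonds should leave S6-C3 the longer of the two forming distances at the transition state, with C5-C7 the shorter. The exothermic step and the long forming bonds should place the transition state early on the path.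

Now the drawing itself. C5 carries the para-bromophenyl ring and is triple-bonded to N4. N4 carries the formal plus charge, and S6 at the end of the chain carries the formal minus. On the other molecule, C7 bears the tert-butyl group and is triple-bonded to C3, which bears the one hydrogen. Two bonds form: C5-C7 and S6-C3. No bond is drawn as breaking. Reading around the product ring: C7 to C5, C5 to N4, N4 to S6, S6 to C3, and C3 back to C7. The tert-butyl group and the bromophenyl ring end up on neighbouring ring carbons.

As drawn, from left to right, this step is a 1,3-dipolar cycloaddition of a nitrile sulfide to an alkyne.

Partner A is `[S-:6][N+:4]#[C:5]c1ccc(Br)cc1`, which bears N4, C5 and S6, and partner B is `[CH:3]#[C:7]C(C)(C)C`, which bears C3 and C7.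

The opening question for the calculation is the shape of the path. The path runs in one stage.

Next comes the geometry, beginning at the carbon end of the new ring, where the optimised structure has C5-C7 measuring 2.46 Å at the transition state. The forecast of 2.25 Å for C5-C7 was 0.21 Å too short. On the sulfur side the same structure has S6-C3 measuring 2.58 Å. The forecast of 2.45 Å for S6-C3 was 0.13 Å too short, which counts as a hit. For scale, the finished ring has C5-C7 measuring 1.45 Å at the product end of the path and S6-C3 measuring 1.72 Å.

How far have the bonds come? Charges are IAO charges and bond orders are Wiberg bond orders in the IAO basis, at B3LYP-D3(BJ)/def2-SVP. The new bonds appear as C5-C7 with a bond order of 0.22 at the transition state and S6-C3 with a bond order of 0.28. C5-C7 has made 18% of its change in bond order, and S6-C3 has made 23% of its change in bond order. The two forming bonds have made 20% of their change in bond order on average, with a synchronicity of 0.89 at the transition state. The blind forecast that the transition state would be early holds: the transition state is early. S6-C3 and C5-C7 are about equally far along at the transition state. The partners' own multiple bonds, in that same structure, stand as C5-N4 with a bond order of 2.16 at the transition state and C7-C3 with a bond order of 2.59.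

Charge flow is the other thing to note down. Partner A has given up 0.06 e of charge at the transition state, and partner B has taken up 0.06 e of charge at the transition state. The atom to watch is S6: the path starts from S6 with a charge of -0.09 e at the reactant end of the path and arrives at S6 with a charge of 0.08 e at the transition state.

That leaves the energies. Unless something else is named, an energy here is an electronic energy at ωB97M-V/def2-TZVP on geometries from B3LYP-D3(BJ)/def2-SVP in the gas phase, and a barrier is counted from the complex of the two partners. Frontier orbitals go on the page here: the gap from the HOMO of partner B to the LUMO of partner A at B3LYP-D3(BJ)/def2-SVP, 5.1 eV, is smaller than the gap from the HOMO of partner A to the LUMO of partner B at B3LYP-D3(BJ)/def2-SVP, 7.2 eV. Getting the partners into their shape at the saddle costs energy: the electronic distortion energy of partner A at B3LYP-D3(BJ)/def2-SVP in the gas phase, 15.0 kcal/mol, is larger than that of partner B, 13.5 kcal/mol. Against that stands an electronic interaction energy of -16.3 kcal/mol between the two distorted partners at the transition state at B3LYP-D3(BJ)/def2-SVP in the gas phase. The step as a whole comes to a reaction energy of -75.0 kcal/mol in electronic energy between the minima at the two ends of the path at ωB97M-V/def2-TZVP//B3LYP-D3(BJ)/def2-SVP in the gas phase.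

How high is the pass? One figure is a barrier in electronic energy above the separated molecules at B3LYP-D3(BJ)/def2-SVP in the gas phase that comes to 12.3 kcal/mol. The other figure, the one to remember, is a barrier in electronic energy above the complex of the two partners at ωB97M-V/def2-TZVP//B3LYP-D3(BJ)/def2-SVP in the gas phase that comes to 22.5 kcal/mol. The blind forecast of 13.0 kcal/mol for the barrier in electronic energy above the complex of the two partners at ωB97M-V/def2-TZVP//B3LYP-D3(BJ)/def2-SVP in the gas phase was 9.5 kcal/mol too low.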